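Start with the groups that sit on the reacting atoms, as you can read them from the drawing: `Cl[C:8]#[N+:9][O-:7].CN(C)/[CH:6]=[CH:1]/C=O>>CN(C)[C@@H:6]1[O:7][N:9]=[C:8](Cl)[C@H:1]1C=O`. The step drawn here, read from left to right, is a 1,3-dipolar cycloaddition of a nitrile oxide to an alkene.

What is the molecule on the left? It is the nitrile oxide `Cl[C:8]#[N+:9][O-:7]`, a chain of O7, N9 and C8. A chlorine sits directly on C8, a triple bond joins C8 to N9, N9 carries a formal positive charge and O7 a formal negative charge. Chlorine is the one substituent on this partner, and it stands on a reacting atom.

And the other molecule? It is the alkene `CN(C)/[CH:6]=[CH:1]/C=O`, with its double bond between C6 and C1. Each of these two carbons bears one hydrogen. C6 also carries a dimethylamino group, attached through its nitrogen. C1 also carries an aldehyde group, attached through its carbonyl carbon. As drawn, the two groups stand trans across C1-C6.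

Which bonds have to change? Two bonds form. C8-C1 joins the chlorine-bearing carbon to the carbon with the aldehyde group, and O7-C6 joins the oxygen to the carbon with the dimethylamino group. In the same step, C1-C6 drops to a single bond and the triple bond C8-N9 becomes a double bond.

What is new in the product `CN(C)[C@@H:6]1[O:7][N:9]=[C:8](Cl)[C@H:1]1C=O`? A ring now runs through C6, O7, N9, C8 and C1, and the formal charges are gone. C6 holds O7 beside its dimethylamino group, C1 holds C8 beside its aldehyde group, C8 keeps its chlorine, and C6 and C1 are both stereocentres as drawn.

Both barriers are electronic energies in the gas phase, counted from the complex of the two partners, on geometries from B3LYP-D3(BJ)/def2-SVP. From the separated molecules this step's barrier at B3LYP-D3(BJ)/def2-SVP reads 1.3 kcal/mol; they first bind to a complex 8.6 kcal/mol below them, and from that complex the barriers here are counted. Keep basis-set superposition in mind: with a double-zeta basis, partners that sit close use each other's basis functions, so the complex and the saddle point both come out a few kcal/mol too low relative to the separated molecules. At B3LYP-D3(BJ)/def2-SVP this step's barrier is 9.9 kcal/mol, at ωB97M-V/def2-TZVP 12.9 kcal/mol: a move by +3.0 kcal/mol. The 1,474 steps of its class computed alike show +2.7 kcal/mol in the median for that change, eight of ten between +1.7 kcal/mol and +3.5 kcal/mol: this step lies inside that span. What to allow for on a next step of this class computed alike: 1.0 kcal/mol around the barrier at B3LYP-D3(BJ)/def2-SVP with the class's median added, as in eight of ten or more of these steps. On this step itself 9.9 kcal/mol with the median added gives 12.6 kcal/mol, 0.3 kcal/mol from the 12.9 kcal/mol at ωB97M-V/def2-TZVP: within that allowance; taken as it is, the barrier at B3LYP-D3(BJ)/def2-SVP misses that at ωB97M-V/def2-TZVP by 3.0 kcal/mol; this step is itself among the 1,474 steps counted.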